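`CCC(=O)c1ccc([C:7]2=[CH:3][C:8](=[O:6])[C:5](=[O:2])[O:1]2)cc1`

The reactant holds a five-membered ring with one oxygen and two adjacent carbonyl groups. Within that ring, C5 carries O2 and is bonded to the ring oxygen O1 and to C8, which carries O6. C3 is the one ring carbon with a hydrogen, and it is double-bonded to C7. C7 also bears O1 and an aryl ring with an acyl group in the para position. Written out, the step is `CCC(=O)c1ccc([C:7]2=[CH:3][C:8](=[O:6])[C:5](=[O:2])[O:1]2)cc1>>CCC(=O)c1ccc([C:7]([CH:3]=[C:8]=[O:6])=[O:1])cc1.[C-:5]#[O+:2]`. The step drawn here, read from left to right, is a loss of carbon monoxide from a furan-2,3-dione to an alpha-oxoketene. Two bonds break, O1-C5 and C5-C8, so C5 leaves with O2 as carbon monoxide. In the remaining fragment C3-C7 drops to a single bond, while O1-C7 and C8-C3 each rise to a double bond. This leaves a ketone at C7 and a ketene unit made of C3, C8 and O6.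

From these structures the forecaster reasoned that two ring bonds would have to stretch before the triple bond of carbon monoxide was complete. It expected the aryl ring to conjugate with the forming ketone. The forecaster concluded that the stretching would outweigh that help. For the overall balance, the forecaster judged that the strong triple bond would offset the loss of two ring bonds and of the cyclic conjugation. It expected the fragmentation to be slightly uphill in electronic energy.

The height of the saddle point comes first. Barriers are counted from the reactant at its lowest located minimum; unless something else is named they are given in electronic energy, in the gas phase, at ωB97M-V/def2-TZVP//B3LYP-D3(BJ)/def2-SVP. The calculation arrives at a barrier of 27.9 kcal/mol in electronic energy above the reactant at its lowest located minimum at ωB97M-V/def2-TZVP//B3LYP-D3(BJ)/def2-SVP in the gas phase. On this height, the blind forecast of 31.0 kcal/mol for the barrier in electronic energy above the reactant at its lowest located minimum at ωB97M-V/def2-TZVP//B3LYP-D3(BJ)/def2-SVP in the gas phase lies 3.1 kcal/mol over the calculated value. The same saddle point can also be counted from the reactant end of its own path, which yields a barrier of 28.0 kcal/mol in electronic energy above the minimum at the reactant end of the path at ωB97M-V/def2-TZVP//B3LYP-D3(BJ)/def2-SVP in the gas phase.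

The choice of level is a further matter, with the structures left untouched. With the saddle point and the minima on both sides kept as optimised at B3LYP-D3(BJ)/def2-SVP, the barrier in electronic energy above the reactant at its lowest located minimum in the gas phase comes to 28.3 kcal/mol at B3LYP-D3(BJ)/def2-SVP, 25.1 kcal/mol at B3LYP-D3(BJ)/def2-TZVP, 34.5 kcal/mol at PBE0-D3(BJ)/def2-SVP and 27.9 kcal/mol at ωB97M-V/def2-TZVP. Staying with the functional of the geometries, set against B3LYP-D3(BJ)/def2-SVP, B3LYP-D3(BJ)/def2-TZVP//B3LYP-D3(BJ)/def2-SVP lowers the barrier, counted from the reactant at its lowest located minimum, by 3.2 kcal/mol, both in electronic energy in the gas phase. With a change of functional on the same basis, set against B3LYP-D3(BJ)/def2-SVP, PBE0-D3(BJ)/def2-SVP//B3LYP-D3(BJ)/def2-SVP raises the barrier, counted from the reactant at its lowest located minimum, by 6.2 kcal/mol, both in electronic energy in the gas phase.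

What remains is where the step leads. The path closes with a 12.1 kcal/mol reaction energy in electronic energy between the minima at the two ends of the path at ωB97M-V/def2-TZVP//B3LYP-D3(BJ)/def2-SVP in the gas phase. The path also shows an 18.9 kcal/mol reaction energy in electronic energy between the minima at the two ends of the path at B3LYP-D3(BJ)/def2-SVP in the gas phase. The step comes with a 14.0 kcal/mol reaction energy in electronic energy between the separate, relaxed molecules of the two sides at ωB97M-V/def2-TZVP//B3LYP-D3(BJ)/def2-SVP in the gas phase. The blind forecast of 4.0 kcal/mol for the reaction energy in electronic energy between the separate, relaxed molecules of the two sides at ωB97M-V/def2-TZVP//B3LYP-D3(BJ)/def2-SVP in the gas phase lies 10.0 kcal/mol under the calculated value.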